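On seeing the two structures, the forecaster thought of a ring closure in a single event. It reasoned that the three-atom unit of one molecule should add across the triple bond of the other.

What the drawings show is plain enough. Partner A is `N#C[C:8]#[N+:6][O-:7]`, which bears N6, O7 and C8, and partner B is `COC(=O)[C:2]#[C:1]C(F)(F)F`, which bears C1 and C2. C8 carries a cyano group. C2 carries the methyl ester group and C1 the trifluoromethyl group. C8-C2 forms and O7-C1 forms, and the outcome is the five-membered ring of `COC(=O)c1c(C#N)noc1C(F)(F)F`.

On the barrier, the forecaster reasoned that the cyano group should pull electron density out of its molecule and push its frontier orbitals down. The forecaster judged the alkyne to be starved of electrons as well, since it carries the ester and the trifluoromethyl group. Two such molecules were expected to pair their frontier orbitals poorly, and that should add something to the climb. Against this, the forecaster argued that two linear molecules should need little bending, and it thought additions of this type to alkynes to be easy by nature. A middling barrier was therefore expected.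

On the two new bonds, the forecaster pictured the carbon end of the three-atom unit as its more polarizable end and mistook it for the more nucleophilic end, which in a nitrile oxide is the oxygen. The forecaster mistakenly thought the ester-bearing alkyne carbon the more electrophilic one, because the ester was thought to conjugate with the triple bond while the trifluoromethyl group should pull only through the sigma frame; such conjugation in fact makes the far carbon, C1, the electrophilic one. The carbon-carbon contact was thus expected to be the tighter of the two at the saddle point, and the oxygen-carbon contact should trail at a longer distance. The forecaster also reasoned that a strongly energy-releasing ring formation should place the saddle point early, with both new bonds expected to be still long.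

Now to the calculation, geometry to begin with. The reacting atoms form a ring of five atoms at the saddle point, and the path runs in one stage. The optimised structure has C8-C2 measuring 2.25 Å at the transition state. On that carbon-carbon distance, the forecast of 2.20 Å for C8-C2 came out 0.05 Å too short, which counts as a hit. The other contact appears as O7-C1 measuring 2.26 Å. The forecast of 2.45 Å for O7-C1 came out 0.19 Å too long. For scale, the finished ring has C8-C2 measuring 1.44 Å at the product end of the path and O7-C1 measuring 1.34 Å. The vibration that carries the system over the top comes with a single imaginary frequency of 408i cm-1.

The next question is what the climb costs. A word on conventions: energies are given in electronic energy at ωB97M-V/def2-TZVP//B3LYP-D3(BJ)/def2-SVP in the gas phase, unless something else is named, and a barrier is counted from the complex of the two partners. Splitting the cost between the two molecules, the calculation finds that the 17.7 kcal/mol of electronic energy to distort partner A, the 6.6 kcal/mol of electronic energy to distort partner B and the electronic interaction energy of -14.9 kcal/mol between them add up to the barrier of 9.4 kcal/mol in electronic energy above the separated molecules at B3LYP-D3(BJ)/def2-SVP in the gas phase. The computed climb is then a 16.5 kcal/mol barrier in electronic energy above the complex of the two partners at ωB97M-V/def2-TZVP//B3LYP-D3(BJ)/def2-SVP in the gas phase. The blind forecast of 15.0 kcal/mol for the barrier in electronic energy above the complex of the two partners at ωB97M-V/def2-TZVP//B3LYP-D3(BJ)/def2-SVP in the gas phase came out 1.5 kcal/mol too low, which counts as a hit. Beyond the saddle point the ring closes with a reaction energy of -84.4 kcal/mol in electronic energy between the minima at the two ends of the path at ωB97M-V/def2-TZVP//B3LYP-D3(BJ)/def2-SVP in the gas phase.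

How far have the new bonds come at the top? Here the bond orders are of Wiberg's kind, in the IAO basis and the charges are IAO charges, at B3LYP-D3(BJ)/def2-SVP. In these terms C8-C2 has covered 21% of the way to its product bond order at the transition state, and O7-C1 has covered 18% of the way to its product bond order. As to where the saddle point lies along the path, the blind forecast that the transition state would be early holds: the transition state is early.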